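`C[C:7](C)(O[C:8](N)=[O:2])[C:5](=O)O`

Two methyl groups sit on C7 in the reaction as drawn, `C[C:7](C)(O[C:8](N)=[O:2])[C:5](=O)O>>C[C:7]1(C)O[C:8]1(N)[O:2][C:5](=O)O`, beside a carboxylic acid group, whose carbon is C5, and the oxygen that ties C7 to the carbamoyl carbon C8. The class of this step gathers steps that start from one molecule, drawn from two public data sets and recomputed alike, in each of which, as here, a carbon-carbon bond forms, a carbon-oxygen bond forms, a carbon-carbon bond breaks and a carbon-oxygen double bond becomes a single bond. The sorting looks at the changing bonds and at which of them share an atom, at nothing beyond in the molecule; the members hold up to 10 non-hydrogen atoms.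

The reactant is a single molecule, the carbamate of a tertiary alcohol whose carbinol carbon, C7, also bears a carboxylic acid group. C5 has a carbonyl oxygen and a hydroxyl group, and its one bond to carbon runs to C7. C8 bears an amino group and the linking oxygen, and it is double-bonded to the terminal oxygen O2. C7 and C8 share no bond in the reactant: the linking oxygen stands between them. C5 and O2 lie at opposite ends of the chain that runs through C7, the linking oxygen and C8.

In this one step the C7-C5 bond breaks and the C5-O2 bond forms, which moves the carboxyl carbon from C7 onto O2. The C7-C8 bond forms, and C8-O2 drops to a single bond. At the saddle point, C7, C8, O2 and C5 make up a ring of four atoms. New in the product is a three-membered oxirane ring of C7, C8 and the linking oxygen. C8 now carries the amino group and O2 on that ring, and O2 joins it to C5, which with its carbonyl oxygen and hydroxyl group completes a monoester of carbonic acid.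

On geometries from B3LYP-D3(BJ)/def2-SVP throughout: electronic energies in the gas phase, with barriers from the minimum at the reactant end of the path. At B3LYP/def2-SVP this step's barrier is 93.2 kcal/mol, at B3LYP-D3(BJ)/def2-SVP 93.1 kcal/mol: a move by -0.1 kcal/mol. Of its class 119 steps are computed alike: for them that move has a median of -0.1 kcal/mol, and eight of ten lie between -1.0 kcal/mol and +0.4 kcal/mol: this step lies inside that span. In the median the class hardly moves, by -0.1 kcal/mol: what matters is the allowance; take the barrier at B3LYP/def2-SVP of a next step computed alike and add the median of its class; the barrier at B3LYP-D3(BJ)/def2-SVP should lie within 0.9 kcal/mol of that: in the class itself that held for eight of ten or more of the steps. Taken as it is, this step's barrier at B3LYP/def2-SVP misses the one at B3LYP-D3(BJ)/def2-SVP by 0.1 kcal/mol; the class's median added gives a sum of 93.1 kcal/mol, 0.0 kcal/mol away: within the allowance. The 119 steps counted include this step.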